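One group differs between the two reactions, and I start there. The fluoro member begins from `O=[C:9]=[CH:8]F`, the methyl member from `C[CH:8]=[C:9]=O`, and both meet `CC(C)(C)C[CH:3]=[O:1]`. Everything else is identical. I locate the group: it sits on C8. Now I check what C8 does. C8 gains a bond to C3, the carbonyl carbon of the aldehyde partner. C9, its neighbour, gains a bond to O1. The varied group stands directly on an atom that gains a bond.

I write out the change in full. C8-C3 forms and C9-O1 forms in the same step. C8-C9 drops to a single bond, and C3-O1 drops to a single bond. The products are `CC(C)(C)C[C@@H]1OC(=O)[C@H]1F` and `C[C@@H]1C(=O)O[C@H]1CC(C)(C)C`. Each holds a four-membered ring.

Three questions stand open. What does a fluoro group on C8 do to the barrier, set beside a methyl group? What do the two new bonds look like at each transition state? Where does each step end?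

Energies come next. What follows is electronic energy at ωB97M-V/def2-TZVP on geometries from B3LYP-D3(BJ)/def2-SVP in the gas phase wherever nothing else is named, with each barrier counted from the separated molecules. I take the barrier now. In the calculation, from the fluoro member to the methyl member the barrier in electronic energy above the separated molecules at ωB97M-V/def2-TZVP//B3LYP-D3(BJ)/def2-SVP in the gas phase goes up by 11.6 kcal/mol, from 10.5 kcal/mol to 22.1 kcal/mol.

Next I go to each transition state, one member beside the other. For the bonds I need a measure of progress as well as lengths. The bond orders are of Wiberg's kind, in the IAO basis, at B3LYP-D3(BJ)/def2-SVP.

I begin with the bond on the varied atom. That is C8-C3. The optimised structures have C8-C3 measuring 2.49 Å at the transition state of the fluoro member and C8-C3 measuring 2.46 Å at the transition state of the methyl member. Then the new bond at the neighbour of C8, which is C9-O1. C9-O1 at the transition state of the methyl member, 1.66 Å, is shorter than that bond at the transition state of the fluoro member, 1.76 Å.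

I move from lengths to bond orders. How far have the two new bonds come? The mean share of their change in bond order that the two forming bonds have made at the transition state of the fluoro member, 31%, is smaller than that at the transition state of the methyl member, 41%. Where does each transition state stand on the path? The transition state of the fluoro member is early, and the transition state of the methyl member is central. How evenly do the two new bonds change? The synchronicity at the transition state of the fluoro member, 0.72, and that at the transition state of the methyl member, 0.73, are about the same. I record that as a finding and move on.

Now the end of each step. The reaction energy in electronic energy between the separate, relaxed molecules of the two sides at ωB97M-V/def2-TZVP//B3LYP-D3(BJ)/def2-SVP in the gas phase for the fluoro member, -46.1 kcal/mol, is lower than that for the methyl member, -35.2 kcal/mol.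

I put one more pair of barriers beside the ones I have. The barrier in electronic energy above the separated molecules at B3LYP-D3(BJ)/def2-SVP in the gas phase for the fluoro member, 6.3 kcal/mol, is lower than that for the methyl member, 17.3 kcal/mol.

Does the C9-O1 distance go along with the barrier here?

In this pair the lower barrier in electronic energy above the separated molecules at ωB97M-V/def2-TZVP//B3LYP-D3(BJ)/def2-SVP in the gas phase goes with the longer C9-O1 distance at the transition state.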